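Start with what the drawing of `CN(C)[C@@H]1C[C@:3]2(C)[N:8]=[N:1][C@H:4]1[N:5]=[N:9]2` puts on the two bridgehead carbons. C3 carries a methyl group and, next door, a methylene carbon. C4 carries a hydrogen, and the ring carbon next to it bears the dimethylamino group. Three bridges of two atoms each join C3 and C4: the azo unit of N5 and N9, the azo unit of N1 and N8, and the carbon pair with the methylene and the amine-bearing carbon. So the two bridgeheads are different, and each one holds two nitrogens.

Now the bonds that change. C3-N8 and N1-C4 break, and the azo unit of N1 and N8 leaves the molecule as `[N:1]#[N:8]`. C3-N9 rises to a double bond, and so does C4-N5. N5-N9 drops to a single bond. N8-N1 ends as the triple bond of dinitrogen. What stays behind is `CC1=NN=C[C@H](N(C)C)C1`, whose ring has six atoms, with the methyl and dimethylamino groups still on their carbons.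

From these structures the forecaster reasoned that the loss of so stable a molecule as dinitrogen would be strongly exothermic. It expected an easy extrusion as a result. A step that exothermic should have a transition state resembling the reactant, and so it should come early. The forecaster reasoned that the methyl group would stabilise partial positive or radical character on the fully substituted C3. C4 should support developing charge less well, and the forecaster concluded that C3-N8 would stretch before N1-C4. The two bonds should still break in one concerted stage, with a single transition state and no intermediate.

With that in mind, follow the path itself. For everything from here on, the level is B3LYP-D3(BJ)/def2-SVP in the gas phase and the energies are given in electronic energy, unless something else is named; a barrier is counted from the minimum at the reactant end of the path. In the same way, bond orders are Wiberg bond orders in the IAO basis and charges are IAO charges.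

The place to start is the pair of breaking bonds on the climb. At 26% of the stretch of the path in which the bonds change the electronic energy at B3LYP-D3(BJ)/def2-SVP in the gas phase is 9.1 kcal/mol above the minimum at the reactant end of the path, with C3-N8 at 1.79 Å (bond order 0.60), N1-C4 at 1.74 Å (0.65).

How high does the path go at its top? The calculation gives a barrier of 9.4 kcal/mol in electronic energy above the minimum at the reactant end of the path at B3LYP-D3(BJ)/def2-SVP in the gas phase. Next to that value stands a barrier of 12.4 kcal/mol in electronic energy above the minimum at the reactant end of the path at ωB97M-V/def2-TZVP//B3LYP-D3(BJ)/def2-SVP in the gas phase. The blind forecast of 13.0 kcal/mol for the barrier in electronic energy above the minimum at the reactant end of the path at B3LYP-D3(BJ)/def2-SVP in the gas phase came out 3.6 kcal/mol too high.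

Where on the path does the saddle point sit? The transition state lies at 30% of the stretch of the path in which the bonds change. The blind forecast that the transition state would be early does not hold: judged by how far the bond changes have come, the transition state is central.

Do the two breaking bonds change together or one after the other? C3-N8 and N1-C4 are about equally far along at the transition state. C3-N8 reaches half of its change at 34% of the stretch of the path in which the bonds change, and N1-C4 reaches half of its change at 36% of that stretch. The blind forecast that C3-N8 would change before N1-C4 along the path stays open: the calculation does not settle it.

Past the saddle point, the thing to look at is the same pair of bonds on the way down to the products. At 77% of the stretch of the path in which the bonds change the electronic energy at B3LYP-D3(BJ)/def2-SVP in the gas phase is 11.4 kcal/mol below the minimum at the reactant end of the path, with C3-N8 at 2.28 Å (bond order 0.10), N1-C4 at 2.26 Å (0.11).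

That leaves the shape of the whole path. The blind forecast that the path would run in one stage holds: the path has a single stage.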